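A: Take the bonds that have to be made and broken in `CC(C)O[CH2:11]/[CH:8]=[CH:5]\[CH:3]=[CH:9]/[CH:6]=[CH2:7]>>CC(C)O\[CH:11]=[CH:8]/[CH:5]=[CH:3]\[CH:9]=[CH:6]/[CH3:7]`. H11-C7 forms and H11-C11 breaks.

B: Those two bonds lie at opposite ends of something. What links C11 to C7?

A: A chain of seven carbons, read in order as C11, C8, C5, C3, C9, C6 and C7. On the left, C11 carries H11 and the oxygen of the isopropoxy group, and C7 is a methylene end. On the right, C7 has become a methyl end.

B: And the bonds in between?

A: C11-C8, C5-C3 and C9-C6 gain double-bond character. C8-C5, C3-C9 and C6-C7 drop to single bonds. The carbon-oxygen bond at C11 is drawn on both sides.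

A: As drawn, from left to right, this step is a [1,7]-sigmatropic hydrogen shift.

B: Then the open questions. How high is the climb for the hydrogen? From which minimum is it counted? What happens to that number at another level of theory, or in a continuum medium? And where does the step end in energy?

A: Start with the convention. Barriers are counted from the reactant at its lowest located minimum; unless something else is named they are given in electronic energy, in the gas phase, at ωB97M-V/def2-TZVP//B3LYP-D3(BJ)/def2-SVP. On that count the step has a 25.7 kcal/mol barrier in electronic energy above the reactant at its lowest located minimum at ωB97M-V/def2-TZVP//B3LYP-D3(BJ)/def2-SVP in the gas phase.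

B: Is the reactant at its lowest located minimum also the structure at the foot of the path?

A: The path has a minimum of its own at the reactant end, and that is a second starting point. From there the calculation finds an 18.3 kcal/mol barrier in electronic energy above the minimum at the reactant end of the path at ωB97M-V/def2-TZVP//B3LYP-D3(BJ)/def2-SVP in the gas phase.

B: Keep the geometries and change the level. What comes out?

A: The barrier in electronic energy above the reactant at its lowest located minimum in the gas phase, always with the saddle point and the minima on both sides as optimised at B3LYP-D3(BJ)/def2-SVP, comes to 19.1 kcal/mol at B3LYP-D3(BJ)/def2-SVP, 22.3 kcal/mol at B3LYP-D3(BJ)/def2-TZVP, 21.1 kcal/mol at ωB97X-D/def2-SVP and 25.7 kcal/mol at ωB97M-V/def2-TZVP.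

B: Now the shifts against the level of the geometries, one at a time.

A: Set against B3LYP-D3(BJ)/def2-SVP, B3LYP-D3(BJ)/def2-TZVP//B3LYP-D3(BJ)/def2-SVP raises the barrier, counted from the reactant at its lowest located minimum, by 3.2 kcal/mol, both in electronic energy in the gas phase.

B: The other one?

A: Set against B3LYP-D3(BJ)/def2-SVP, ωB97X-D/def2-SVP//B3LYP-D3(BJ)/def2-SVP raises the barrier, counted from the reactant at its lowest located minimum, by 2.0 kcal/mol, both in electronic energy in the gas phase.

B: Last, the medium. What do the continuum models do to the count?

A: Going from the gas phase to a conductor-like polarizable continuum model of acetonitrile at B3LYP-D3(BJ)/def2-SVP, in electronic energy, moves the barrier, counted from the reactant at its lowest located minimum, by 0.1 kcal/mol, which counts as about the same. Going from the gas phase to the SMD (solvation model based on density) continuum model of acetonitrile at B3LYP-D3(BJ)/def2-SVP, in electronic energy, moves the barrier, counted from the reactant at its lowest located minimum, by 0.5 kcal/mol, which counts as about the same.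

B: And the other medium?

A: Going from the gas phase to a conductor-like polarizable continuum model of toluene at B3LYP-D3(BJ)/def2-SVP, in electronic energy, moves the barrier, counted from the reactant at its lowest located minimum, by 0.1 kcal/mol, which counts as about the same. Going from the gas phase to the SMD (solvation model based on density) continuum model of toluene at B3LYP-D3(BJ)/def2-SVP, in electronic energy, moves the barrier, counted from the reactant at its lowest located minimum, by 0.1 kcal/mol, which counts as about the same.

B: Where does the step lead?

A: The step has a reaction energy in electronic energy between the minima at the two ends of the path at ωB97M-V/def2-TZVP//B3LYP-D3(BJ)/def2-SVP in the gas phase that comes to -10.1 kcal/mol. The calculation also finds a reaction energy in electronic energy between the minima at the two ends of the path at B3LYP-D3(BJ)/def2-SVP in the gas phase that comes to -11.3 kcal/mol.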